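How high is the climb in this one step? I write the reaction down: `O=C(N1[CH2:4]CNC1=O)/C=C/c1cccs1.O=C1[N:9](C(=O)c2c1cccc2)[O:2]>>C1NC(=O)N(C(=O)/C=C/c2cccs2)[CH:4]1.[OH:2][N:9]1C(c2c(C1=O)cccc2)=O`. I start on the left. The substrate has a five-membered ring with two nitrogens and a carbonyl between them. One of those nitrogens carries an acyl chain with a carbon-carbon double bond, ending in a thiophene ring. C4 is the ring carbon bonded to that nitrogen, and it bears H4. The phthalimide oxyl has O2 on N9, and N9 sits between two carbonyl groups.

The drawing shows a hydrogen atom transfer to the phthalimide N-oxyl radical.

I commit to the bond list. H4-O2 forms. C4-H4 breaks. N9-O2 is drawn as a single line on both sides, and I keep it as an open question.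

What do the bonds to hydrogen look like on each side? The reactant has C4-H4 at 1.09 Å at the reactant end of the path. The product has H4-O2 measuring 0.98 Å at the end of the path. Now I ask how long the forming and breaking bonds are at the saddle point. I look at that structure, and it has lengths of 1.21 Å for H4-O2 and 1.33 Å for C4-H4 in the transition structure.

Does N9-O2 change at all? In the reactant I read an N9-O2 distance of 1.25 Å at the start of the path. The transition state has N9-O2 of length 1.33 Å in the transition structure, and the product has N9-O2 measuring 1.36 Å at the path's product end.

The geometry is done. Now I can face my opening question. For the energies, gas-phase free energy (low modes treated after Grimme, 1 atm and 298 K) is meant, counted from the complex of both partners. Behind structures and energies stands a neural network potential named OrbMol v2. The potential imitates ωB97M-V with def2-TZVPD. A small network trained on similar steps at the potential's target DFT level corrected each electronic energy. The calculation returns a barrier of 22.9 kcal/mol. One question remains: where do the products lie? The computed step has an energy of reaction of 9.4 kcal/mol from the first minimum to the last, with the products together as one complex. Only one starting conformer and arrangement of the partners was followed. The drawing leaves out a hydrogen bond from the former H4 to a carbonyl oxygen (three bonds from C4), present at the end. The correction enters the electronic energy only, and the thermal terms are the potential's own.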